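Notes to self on one cycloaddition, forecast against calculation. What the forecaster could see: the two drawn reactants, the product, and the list of bonds that change. What it could not see: any energy, any length, any bond order.

The structures as drawn. Partner A is `CC[C:4]#[N+:1][O-:6]`, which bears N1, C4 and O6, and partner B is `O=C1CC[CH:7]=[C:8]1Br`, which bears C7 and C8. The product is `CC[C:4]1=[N:1][O:6][C@H:7]2CCC(=O)[C@@:8]12Br`. C4-C8 forms and O6-C7 forms, so a new ring closes from C4, N1, O6, C7 and C8, fused to the carbocycle that bears the ketone. C4 carries an ethyl group. C8 carries the bromine and sits next to the carbonyl carbon. C7 carries a hydrogen and a ring methylene.

The forecaster's reasoning, kept short. The forecaster reasoned that the barrier should come from bending both molecules toward the transition-state shape. It reasoned that the ketone next to the double bond should help the addition. The forecaster thought that bringing the ethyl-bearing C4 onto the fully substituted C8 would cost energy and should stretch that contact. The forecaster assumed that the oxygen-to-carbon contact would develop more slowly than the carbon-to-carbon one. It reasoned that these two effects should push the two distances toward like values. The forecaster concluded that the transition state should lie at the midpoint of bond making.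

Now the calculation, geometry to begin with. At the saddle point the reacting atoms form a ring of five, and the path runs in one stage. The optimised structure has C4-C8 at 2.21 Å at the transition state. On that carbon-carbon contact, the forecast of 2.22 Å for C4-C8 is 0.01 Å longer than the calculated value and counts as a hit. The other contact comes out as O6-C7 at 2.11 Å. The forecast of 2.30 Å for O6-C7 is 0.19 Å longer than the calculated value. For reference, the finished ring shows C4-C8 at 1.52 Å at the product end of the path and O6-C7 at 1.45 Å.

How far along are the bonds? A convention is needed here: by bond order is meant the Wiberg bond order in the IAO basis, by charge the IAO charge, at B3LYP-D3(BJ)/def2-SVP. Bond by bond, C4-C8 has made 29% of its change in bond order at the transition state and O6-C7 has made 34% of its change in bond order. The guess that the oxygen-to-carbon contact would develop more slowly does not hold: O6-C7 is the shorter contact and is slightly further along. Averaged, the two forming bonds have made 32% of their change in bond order on average. Regarding the place of the saddle point on the path: the blind forecast that the transition state would be central does not hold: the transition state is early.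

What the bending costs is worth keeping too. Convention for the energies: the level is ωB97M-V/def2-TZVP//B3LYP-D3(BJ)/def2-SVP in the gas phase and the energies are given in electronic energy, unless something else is named; a barrier is counted from the complex of the two partners. For the two fragments, the electronic distortion energy of partner B at B3LYP-D3(BJ)/def2-SVP in the gas phase, 7.0 kcal/mol, is smaller than that of partner A, 21.8 kcal/mol. Set against that stands an electronic interaction energy of -24.0 kcal/mol between the two distorted partners at the transition state at B3LYP-D3(BJ)/def2-SVP in the gas phase. On the orbital side, the gap from the HOMO of partner A to the LUMO of partner B at B3LYP-D3(BJ)/def2-SVP, 5.1 eV, is smaller than the gap from the HOMO of partner B to the LUMO of partner A at B3LYP-D3(BJ)/def2-SVP, 7.6 eV, and the flow of charge is such that partner A has given up 0.04 e of charge at the transition state.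

The two ends of the path are separated by a reaction energy of -34.6 kcal/mol in electronic energy between the minima at the two ends of the path at ωB97M-V/def2-TZVP//B3LYP-D3(BJ)/def2-SVP in the gas phase.

Last the height of the climb. The computed saddle point corresponds to a barrier in electronic energy above the complex of the two partners at ωB97M-V/def2-TZVP//B3LYP-D3(BJ)/def2-SVP in the gas phase that comes to 19.1 kcal/mol. As for that number, the blind forecast of 15.5 kcal/mol for the barrier in electronic energy above the complex of the two partners at ωB97M-V/def2-TZVP//B3LYP-D3(BJ)/def2-SVP in the gas phase lies 3.6 kcal/mol under the calculated value.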